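Question: in the step `CC[C:8][N:3](C)C.CC[SiH3:2]>>CC[C@H:8]([N:3](C)C)[SiH2:2]CC`, which bonds have to be made and broken, what is each molecule, and what is the step's reaction energy?

The step drawn here, read from left to right, is an insertion of a singlet carbene into the Si-H bond of a hydrosilane.

C8-Si2 and C8-H2 have to be made, and Si2-H2 has to be broken. The left side holds two molecules. The carbene `CC[C:8][N:3](C)C` reacts at C8, a carbon with two bonds as drawn and four on the product side; it carries an ethyl group and a dimethylamino group, the latter attached through N3. The hydrosilane `CC[SiH3:2]` reacts at Si2, which bears an ethyl group and three hydrogens, H2 among them. The right side holds one molecule, `CC[SiH2:2][C@H:8](CC)[N:3](C)C`, an amine that also carries a silyl group. C8 is a stereocentre in this molecule, with four different groups, and the drawing gives it one configuration.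

The class is one in which two molecules become one; geometries, harmonic frequencies and energies are all computed at B3LYP-D3(BJ)/def2-SVP in the gas phase; a reaction energy here is the product side's energy less the reactant side's, taken between the separate, relaxed molecules of the two sides; the free energies refer to 298.15 K and to ideal gases at 1 atm each; by the entropy term is meant minus the temperature times the step's change of entropy: plus where entropy falls, minus where it rises. In electronic energy the reaction energy is -55.7 kcal/mol, in free energy -37.4 kcal/mol: this step's correction comes to +18.3 kcal/mol. The entropy term, taken alone, is +14.1 kcal/mol: joining two molecules into one turns translation and rotation into vibration; zero-point energy and thermal enthalpy account for the other +4.2 kcal/mol of the correction. For the 30,148 computed steps of whatever class in which two molecules become one, the largest with 28 non-hydrogen atoms, the correction has a median of +18.1 kcal/mol, and four in five lie between +16.0 kcal/mol and +19.8 kcal/mol; where no class is known, the rule by the count of molecules serves: add 18.1 kcal/mol to the electronic reaction energy and keep a margin of 2.1 kcal/mol. The margin is too narrow for some kinds of joining, though, whose correction is only about 15 kcal/mol. +16.6 kcal/mol is the median correction of 41 counted steps of this one class; four in five of them lie from +15.4 kcal/mol to +18.3 kcal/mol; this step lies at the upper end of that range. For a further step of the class: add 16.6 kcal/mol to its electronic reaction energy to obtain the one in free energy; margin 1.7 kcal/mol, and at least four in five of the counted corrections lie that near the median; the two margins come from how far the corrections scatter; the error of the level itself is in neither. For this step the count of molecules alone leads to -37.6 kcal/mol, the calculation to -37.4 kcal/mol: a gap of 0.2 kcal/mol, inside the count's margin of 2.1 kcal/mol. Worked with the class's median, -55.7 kcal/mol plus 16.6 kcal/mol comes to -39.1 kcal/mol, which lies 1.7 kcal/mol from the computed -37.4 kcal/mol, inside the class's margin of 1.7 kcal/mol; the nearer estimate is the one by the count of molecules.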